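Start with what sits on the reacting carbons of the starting material, `[CH2:7]=[CH:3]/[CH:9]=[CH:1]/CCC[C:4](=[CH2:5])C=O`. C4 carries the aldehyde group and is double-bonded to C5, a methylene end. C4 also carries a chain of three methylene groups, and that chain ends at C1. C1 is one end of a diene that runs through C9 and C3 to a second methylene end, C7. Apart from the chain, only hydrogen sits on C1, C9 and C3. The product is `O=C[C@:4]12[CH2:5][CH2:7][CH:3]=[CH:9][C@H:1]1CCC2`, with a five-membered ring fused to a six-membered ring and the aldehyde group on a carbon shared by both rings. Two bonds form in this step: C7-C5 and C1-C4. C3-C9 rises to a double bond. C7-C3, C9-C1 and C5-C4 each drop to a single bond.

From these drawings, one would expect an intramolecular cycloaddition of the diene across the double bond on C4. The forecaster reasoned that the aldehyde group would lower the barrier compared with a plain alkene. It argued that the tether would lower it further. The short three-carbon link should still charge something for reaching the cis, s-cis arrangement. The forecaster judged these effects against each other to arrive at its figure for the barrier. On timing, the forecaster thought the aldehyde group would polarize the double bond and leave C5 the more electron-poor carbon. C7 should attack C5 preferentially. The bond to C4 should trail, since C4 would carry the carbonyl and become the quaternary centre. Both bonds should still form in the same passage, in a single stage. The forecaster judged the transition state to be central, with partial bonds and a partly shifted diene.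

Now to the path itself. In what comes next, energies are given in electronic energy at B3LYP-D3(BJ)/def2-SVP in the gas phase, unless something else is named, and a barrier is counted from the minimum at the reactant end of the path. Throughout, by bond order is meant the Wiberg bond order in the IAO basis, by charge the IAO charge. The two distances to watch are C7 to C5, between the methylene ends, and C1 to C4, on the side of the tether. At the start of the stretch, 3% into the stretch of the path in which the bonds change, the electronic energy at B3LYP-D3(BJ)/def2-SVP in the gas phase stands at 7.0 kcal/mol above the minimum at the reactant end of the path; C7-C5 is 2.63 Å long (bond order 0.08), C1-C4 is 2.78 Å long (0.04).

Where along the stretch does the top of the climb come? The transition state lies at 38% of the stretch of the path in which the bonds change. The blind forecast that the transition state would be central does not hold: judged by how far the bond changes have come, the transition state is early. The calculation gives the top of the climb as a 14.2 kcal/mol barrier in electronic energy above the minimum at the reactant end of the path at B3LYP-D3(BJ)/def2-SVP in the gas phase. Beside it stands a 19.7 kcal/mol barrier in electronic energy above the minimum at the reactant end of the path at ωB97M-V/def2-TZVP//B3LYP-D3(BJ)/def2-SVP in the gas phase. On the height of the climb, the blind forecast of 24.0 kcal/mol for the barrier in electronic energy above the minimum at the reactant end of the path at B3LYP-D3(BJ)/def2-SVP in the gas phase lies 9.8 kcal/mol over the calculated value.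

What do the two new bonds look like at the top itself? At the transition state, C1-C4 is less advanced than C7-C5. Past the top, look again at the same two distances. There, 75% into the stretch of the path in which the bonds change, the electronic energy at B3LYP-D3(BJ)/def2-SVP in the gas phase stands at 6.6 kcal/mol below the minimum at the reactant end of the path; C7-C5 is 1.59 Å long (bond order 0.95), C1-C4 is 2.12 Å long (0.65).

Do the two new bonds change together or one after the other? C7-C5 is half changed at 41% of the stretch of the path in which the bonds change, and C1-C4 is half changed at 62% of that stretch. The sequence: the blind forecast that C7-C5 would change before C1-C4 along the path holds: along the path C1-C4 lags behind C7-C5. The forecast that the path would run in one stage holds: the path has a single stage.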